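The bonds to be made and broken all stand in this drawing: `FC(F)[C@@H:9]1[CH:4]=[CH:7][CH2:2]1>>FC(F)/[CH:9]=[CH:4]/[CH:7]=[CH2:2]`.

As drawn, from left to right, this step is an electrocyclic ring opening of a cyclobutene.

The reactant is a four-membered carbon ring. Going round it, the atoms are C9, C4, C7 and C2, and C2 is joined back to C9 by a single bond. C4 and C7 carry the ring's one double bond, and each of them bears one hydrogen. C2 is a ring methylene with two hydrogens. C9 is the one substituted ring carbon: it bears one hydrogen and a difluoromethyl group, and it is a stereocentre as drawn. The two fluorines sit on the side-chain carbon outside the ring, and that carbon has the same bonds on both sides of the drawing.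

One ring bond breaks: C9-C2, the single bond between the substituted carbon and the methylene carbon. No new bond appears between atoms that were apart in the reactant. The other three changes are changes of bond order along the same four carbons. C4-C7, the double bond of the ring, drops to a single bond. C9-C4 rises to a double bond, and C7-C2 rises to a double bond. No atom is added or lost, and the two structures are isomers.

The product has no ring. It is an open-chain diene with a methylene end at C2 and the difluoromethyl group at the other end, on C9, drawn trans across the new double bond to the rest of the chain. The stereocentre at C9 is gone.

B3LYP-D3(BJ)/def2-SVP, gas phase, for energies, geometries and harmonic frequencies alike; in this class one molecule passes through the saddle point, and both barriers count from the reactant at its lowest located minimum.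

Zero-point energy is what a molecule's vibrations keep at absolute zero; a barrier takes in its change from starting point to saddle point.

35.7 kcal/mol in electronic energy, 33.7 kcal/mol with zero-point energy: a correction of -2.0 kcal/mol.

Over 208 counted reactions of the class: a median of -1.8 kcal/mol, -2.1 kcal/mol to -1.6 kcal/mol for four in five.

A margin of 0.3 kcal/mol around the electronic barrier less 1.8 kcal/mol took in at least four in five of these reactions: keep it for a further reaction.

Here: 35.7 kcal/mol less 1.8 kcal/mol leaves 33.9 kcal/mol, against 33.7 kcal/mol computed: 0.2 kcal/mol apart, inside the margin.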